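Two double bonds, one in each reactant: `[H]/[N:6]=[CH:4]\C.C/[CH:5]=[C:2](/C)N>>C[C@H:4]1[NH:6][C@@:2](C)(N)[C@H:5]1C`. The forecaster thought of a thermal addition of these two double bonds, closing a four-membered ring. It reasoned that a ring closure of this kind could not run smoothly in one even motion, so the transition state should be strongly uneven and polar. Partner A is `C/[CH:5]=[C:2](/C)N`, which bears C2 and C5, and partner B is `[H]/[N:6]=[CH:4]\C`, which bears C4 and N6.

Which end of partner A should do the work? The forecaster judged partner A to be the nucleophile, with its nitrogen lone pair pushing electron density onto C5. It pictured C5 reaching out first toward the electrophilic C4. The forecaster assumed that N6 would then pick up negative character as C4 came under attack. C2 should turn cationic as C5 donated, and N6 would then capture it.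

What should that mean for the two new bonds? The forecaster expected C5-C4 to be much further along than C2-N6. C5-C4 should be clearly advanced and still short of a full bond, while C2-N6 should be considerably longer and only beginning to form.

How high should the climb be? The forecaster reasoned that the ring being formed would push the barrier up. It argued that the two planes would have to stack face to face, and that no surroundings would stabilise the charge separation. Against this, a good donor and a reasonable acceptor should lower the cost compared with a purely hydrocarbon case. The forecaster concluded with one definite figure from these opposing pulls.

What should the transition state look like overall? The forecaster judged that one bond well developed, the other barely started and both double bonds only partly spent would add up to a central transition state.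

Does the path pause anywhere on the way? The path runs in one stage.

Then the height of the climb. For this question and all that follow, energies are given in electronic energy at M06-2X/def2-TZVP//B3LYP-D3(BJ)/def2-SVP in the gas phase, unless something else is named, and a barrier is counted from the complex of the two partners. With the saddle point and the minima on both sides kept as optimised at B3LYP-D3(BJ)/def2-SVP, the barrier in electronic energy above the complex of the two partners in the gas phase comes to 51.6 kcal/mol at B3LYP-D3(BJ)/def2-SVP, 50.7 kcal/mol at ωB97M-V/def2-TZVP and 51.8 kcal/mol at M06-2X/def2-TZVP. The blind forecast of 30.0 kcal/mol for the barrier in electronic energy above the complex of the two partners at M06-2X/def2-TZVP//B3LYP-D3(BJ)/def2-SVP in the gas phase was 21.8 kcal/mol too low.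

What lies beyond the top? The path closes with a -6.3 kcal/mol reaction energy in electronic energy between the minima at the two ends of the path at M06-2X/def2-TZVP//B3LYP-D3(BJ)/def2-SVP in the gas phase.

What does reaching the transition state ask of each molecule? The electronic distortion energy of partner B at B3LYP-D3(BJ)/def2-SVP in the gas phase, 20.0 kcal/mol, is larger than that of partner A, 16.4 kcal/mol. Between the two distorted molecules the calculation puts an electronic interaction energy of 7.9 kcal/mol between the two distorted partners at the transition state at B3LYP-D3(BJ)/def2-SVP in the gas phase.

Next come the frontier orbitals of the separate partners. Partner A has the HOMO of partner A at -5.2 eV at B3LYP-D3(BJ)/def2-SVP and the LUMO of partner A at 1.2 eV at B3LYP-D3(BJ)/def2-SVP. Partner B has the HOMO of partner B at -7.1 eV at B3LYP-D3(BJ)/def2-SVP and the LUMO of partner B at 0.0 eV at B3LYP-D3(BJ)/def2-SVP. Which pairing of these orbitals has the narrower gap? The gap from the HOMO of partner B to the LUMO of partner A at B3LYP-D3(BJ)/def2-SVP, 8.2 eV, is larger than the gap from the HOMO of partner A to the LUMO of partner B at B3LYP-D3(BJ)/def2-SVP, 5.2 eV.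

Does charge pass between the partners? Here and in the bond analysis below, by bond order is meant the Wiberg bond order in the IAO basis, by charge the IAO charge, at B3LYP-D3(BJ)/def2-SVP. Partner A has given up 0.40 e of charge at the transition state, and partner B has taken up 0.40 e of charge at the transition state.

Now the lengths of the new bonds. The finished ring has C5-C4 at 1.56 Å at the product end of the path and C2-N6 at 1.49 Å. The optimised structure of the saddle point has C5-C4 at 1.89 Å at the transition state. The forecast of 2.05 Å for C5-C4 was 0.16 Å too long.

The second bond of the ring is the other length to settle, and here the structure shows C2-N6 at 2.32 Å. The forecast of 2.50 Å for C2-N6 was 0.18 Å too long.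

How far have the bonds come? The two forming bonds appear as C5-C4 with a bond order of 0.54 and C2-N6 with a bond order of 0.17. The two drawn double bonds appear as C2-C5 with a bond order of 1.11 and C4-N6 with a bond order of 1.31. C5-C4 stands at 55% of its change in bond order, and C2-N6 stands at 17% of its change in bond order. On average the two forming bonds stand at 36% of their change in bond order. The blind forecast that the transition state would be central does not hold: this is an early transition state.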